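`F[C:2]1=[CH:4][C@H:3]2O[C@@H:5]1[CH:9]=[CH:6]2>>F[C:2]#[CH:4].o1[cH:3][cH:6][cH:9][cH:5]1`

`CC(=O)N(C)[C:2]1=[CH:4][C@H:3]2O[C@@H:5]1[CH:9]=[CH:6]2>>CC(=O)N(C)[C:2]#[CH:4].o1[cH:3][cH:6][cH:9][cH:5]1`

One class holds both reactions shown: taken from left to right as drawn, either one is a retro-Diels-Alder loss of an alkyne from a 7-oxanorbornadiene to a furan.

One thing differs between the two structures: the group on C2, which is a fluorine atom in the fluoro member and an acetyl(methyl)amino group, bonded through its nitrogen, in the acetyl(methyl)amino member. Left-hand side, both members: one bicyclic molecule, a six-membered carbon ring C2, C4, C3, C6, C9, C5 with an oxygen bridging C3 and C5, and double bonds at C2-C4 and C6-C9. Right-hand side, both members: two separate molecules, an alkyne built on C2 and C4, and furan, whose five-membered ring holds the oxygen, C3, C6, C9 and C5. Bond changes, the same in both members: C3-C4 breaks and C5-C2 breaks, so two bonds are gone. No new bond joins atoms that were unconnected on the left. C3-C6 rises to a double bond, and so does C9-C5. C6-C9 drops to a single bond. C2-C4, double on the left, is triple on the right. Note the position of the changed group: on each side it stands directly on C2, itself an atom whose bonds change. On the left C2 is a ring atom bonded to C5; on the right it is an alkyne carbon.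

For both members the reaction energy is taken between the separate, relaxed molecules of the two sides, right-hand side less left-hand side; lower means further towards the negative; at 1.0 kcal/mol or less apart, two reaction energies are too close to call; reactants and products keep the structures optimised at B3LYP-D3(BJ)/def2-SVP, at whichever level their energy is computed; gas phase and electronic energy are common to the four reaction energies.

At M06-2X/def2-TZVP the fluoro member shows a reaction energy of 21.9 kcal/mol, the acetyl(methyl)amino member one of 12.4 kcal/mol; the two differ by 9.5 kcal/mol, with the acetyl(methyl)amino member the lower.

The fluoro member has a reaction energy of 26.9 kcal/mol at ωB97M-V/def2-TZVP, the acetyl(methyl)amino member one of 17.1 kcal/mol, so that the acetyl(methyl)amino member lies 9.8 kcal/mol lower.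

On paper, the acetyl(methyl)amino member's reaction forwards and the fluoro member's backwards add up to an exchange, whose energy is the acetyl(methyl)amino member's reaction energy less the fluoro member's.

Between M06-2X/def2-TZVP and ωB97M-V/def2-TZVP the shifts in reaction energy are +5.0 kcal/mol for the fluoro member, +4.7 kcal/mol for the acetyl(methyl)amino member; with its sign, the difference is -9.5 kcal/mol before and -9.8 kcal/mol after the change, 0.3 kcal/mol apart.

The count for this class covers 202 pairs built from 157 reactions: this change of level shifts a reaction energy by 4.5 kcal/mol and the difference within a pair by 0.2 kcal/mol, median sizes; in eight pairs out of ten the difference changes by at most 0.8 kcal/mol; a lower member can be named at M06-2X/def2-TZVP in 100 pairs: at ωB97M-V/def2-TZVP the same member is lower in 95, the other in none, and the call is too close in 5; that count includes this pair.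

In the case of one more pair from this class, the difference at M06-2X/def2-TZVP is kept as the estimate at ωB97M-V/def2-TZVP, with 0.8 kcal/mol either way covering eight cases out of ten; in 95 of the 100 ranked pairs the lower member stays the same; for a single reaction energy the median shift is 4.5 kcal/mol, two times the difference's 0.2 kcal/mol or more; whether either level is right in itself, these counts do not say.

For this pair the rule is off by 0.3 kcal/mol, a miss within the 0.8 kcal/mol that covers eight pairs in ten; the ranking is the same both times: the acetyl(methyl)amino member lies lower at M06-2X/def2-TZVP and at ωB97M-V/def2-TZVP.

How often such an estimate holds was counted on some computed cases of the class; for further cases it may hold less often.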